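Put a tert-butyl group where a propanoyl group stood on a small oxygen ring: what does that do to the barrier for opening the ring?

Start with the drawings. The propanoyl case runs `CCC(=O)[C:4]1=[CH:3][O:9][C:7]1(C)C>>CCC(=O)[C:4]([CH:3]=[O:9])=[C:7](C)C`, and the tert-butyl case runs `CC(C)(C)[C:4]1=[CH:3][O:9][C:7]1(C)C>>CC(C)(C)[C:4]([CH:3]=[O:9])=[C:7](C)C`. The two reactants share everything but one group. Each has a four-membered ring of three carbons and one oxygen, with two methyl groups on one ring carbon.

Now follow the atoms. O9-C7 breaks, and that is the one bond the drawing takes apart. With that bond gone, the ring is open. O9-C3 rises to a double bond, C4-C7 rises to a double bond, and C3-C4 drops to a single bond. C3 ends up as a carbonyl carbon that still bears its hydrogen, and C7 keeps its two methyl groups.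

The group that changes sits on C4. C4 is neither of the two atoms of the breaking bond. It is bonded to C7, which is one of them, and it holds on to its group from start to finish.

Three things are open. How high is each barrier? How far has O9-C7 stretched at each transition state? Where does each step end?

Take the barriers. For the energies, what follows is electronic energy at ωB97M-V/def2-TZVP on geometries from B3LYP-D3(BJ)/def2-SVP in the gas phase, with each barrier counted from the reactant at its lowest located minimum, wherever nothing else is named. In the calculation, from the propanoyl member to the tert-butyl member the barrier in electronic energy above the reactant at its lowest located minimum at ωB97M-V/def2-TZVP//B3LYP-D3(BJ)/def2-SVP in the gas phase goes up by 7.9 kcal/mol, from 23.5 kcal/mol to 31.4 kcal/mol.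

Now the two transition states. The bond to ask about is O9-C7, with C7 right beside C4. For what comes here, bond orders are Wiberg bond orders in the IAO basis, at B3LYP-D3(BJ)/def2-SVP. How long is that bond in each member, and how much of its change has it made? At the saddle points, the two members are about the same in the O9-C7 distance and the share of its change in bond order that O9-C7 has made, all at the transition state.

Then the product end of the path, with the ring open and the carbonyl group in place. Here the reaction energy in electronic energy between the reactant and the product, each at its lowest located minimum at ωB97M-V/def2-TZVP//B3LYP-D3(BJ)/def2-SVP in the gas phase for the tert-butyl member, -9.1 kcal/mol, is higher than that for the propanoyl member, -12.9 kcal/mol.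

The method behind the geometries has its own pair of barriers, and there the barrier in electronic energy above the reactant at its lowest located minimum at B3LYP-D3(BJ)/def2-SVP in the gas phase for the propanoyl member, 19.7 kcal/mol, is lower than that for the tert-butyl member, 27.5 kcal/mol.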